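`C[n:5]1[n:9][n:4][c:3](-c2ccc(Br)o2)[n:2]1`

What becomes of C3-N4 and N5-N9 in this step? Read the drawing: `C[n:5]1[n:9][n:4][c:3](-c2ccc(Br)o2)[n:2]1>>C[N-:5][N+:2]#[C:3]c1ccc(Br)o1.[N:9]#[N:4]`. As drawn, from left to right, this step is a loss of dinitrogen from a 2-substituted tetrazole to a nitrile imine.

On the left you have one molecule, a tetrazole: a five-membered ring of four nitrogens and one carbon. Go round it and you meet N5, N9, N4, C3 and N2, with N2 closing back onto N5. Now look at the right-hand side, and you can answer the question: C3-N4 and N5-N9 both break. Does a new bond appear between atoms that were unbonded on the left? None does. What are the two products? One is dinitrogen, `[N:9]#[N:4]`, made up of N9 and N4, with N9-N4 drawn as a triple bond. The other is the open chain `C[N-:5][N+:2]#[C:3]c1ccc(Br)o1`, which runs N5, N2, C3. In that chain, C3-N2 is drawn as a triple bond, N2 carries a positive formal charge and N5 a negative one. And what sits at the reacting atoms? N5 bears a methyl group. C3 bears a furan ring, joined through a carbon next to the ring oxygen; the other carbon next to that oxygen bears bromine.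

The comparison is of electronic energies in the gas phase; a reaction energy is the difference between the separate, relaxed molecules of the two sides; the two levels differ in how the energy is computed, not in the structures: the geometries are those of B3LYP-D3(BJ)/def2-SVP. This step's reaction energy is 23.8 kcal/mol at B3LYP-D3(BJ)/def2-SVP and 16.7 kcal/mol at B3LYP-D3(BJ)/def2-TZVP; the shift is -7.1 kcal/mol. For this class (274 counted steps), shifts run from -7.6 kcal/mol to -6.4 kcal/mol in eight cases of ten, with a median of -7.1 kcal/mol; among those counted, this step lies inside that span. For a further step in this class, take 7.1 kcal/mol off the value at B3LYP-D3(BJ)/def2-SVP, and the result estimates that step's reaction energy at B3LYP-D3(BJ)/def2-TZVP, with a margin of 0.7 kcal/mol, that span's farthest reach from its median; it is the shift's spread that the margin measures: how near either level comes to the true value is another matter. Worked on this step, 23.8 kcal/mol less 7.1 kcal/mol makes 16.7 kcal/mol: the value at B3LYP-D3(BJ)/def2-TZVP, to the tenth.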